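Start with what is drawn. The reactant `C[C:9]1([CH:1](O)[OH:3])[CH:4]2C[C:5]21C` has a bicyclic hydrocarbon core of two fused three-membered rings. C9 carries a methyl group and C1, and C1 bears two hydroxyl groups and one hydrogen. One of those hydroxyl groups is O3 with H3. C5 carries a methyl group and is bonded to C4, to C9 and to an unlabelled methylene carbon. C4 has one hydrogen and is bonded to C9 and to that same methylene carbon. The products are the cyclobutene `CC1=CCC1C` and formic acid, `O=CO`.

The bookkeeping is as follows. C5-H3 forms. O3-H3 breaks, C9-C1 breaks and C5-C4 breaks. C1-O3 rises to a double bond, and C9-C4 rises to a double bond. The reacting atoms H3, O3, C1, C9, C4 and C5 form a ring of six atoms at the transition state.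

A forecaster who saw only the structures reasoned that the shared bond of the two small rings was weak and bent, so that it would stretch readily. It therefore expected C5-C4 to change before C5-H3. The forecaster thought that the release of formic acid would trail the hydrogen transfer, because the carbonyl would gain strength only once the hydrogen had left oxygen. From this the forecaster pictured a path in two stages through one saddle point. The forecaster argued that opening the bicycle and making a carbonyl would give off much energy, and that this would keep the transition state central. The same argument led it to expect a barrier below that of an ordinary fragmentation of this type.

Now the path itself, with two conventions fixed beforehand: by bond order is meant the Wiberg bond order in the IAO basis, by charge the IAO charge, and what follows is electronic energy at B3LYP-D3(BJ)/def2-SVP in the gas phase wherever nothing else is named, with each barrier counted from the minimum at the reactant end of the path.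

On the way up, the thing to watch is where H3 stands between O3 and C5, and what the two carbon-carbon bonds are doing meanwhile: at 24% of the stretch of the path in which the bonds change the electronic energy at B3LYP-D3(BJ)/def2-SVP in the gas phase is 22.8 kcal/mol above the minimum at the reactant end of the path, with C5-H3 at 1.54 Å (bond order 0.25), O3-H3 at 1.12 Å (0.61), C9-C1 at 1.61 Å (0.88), C5-C4 at 1.71 Å (0.66).

Where does the top lie? In the calculation the transition state comes at 50% of the stretch of the path in which the bonds change. The saddle point stands for a barrier in electronic energy above the minimum at the reactant end of the path at B3LYP-D3(BJ)/def2-SVP in the gas phase that comes to 37.3 kcal/mol. A single-point energy on the same geometry gives a barrier in electronic energy above the minimum at the reactant end of the path at ωB97M-V/def2-TZVP//B3LYP-D3(BJ)/def2-SVP in the gas phase that comes to 41.6 kcal/mol. On the height, the blind forecast of 30.0 kcal/mol for the barrier in electronic energy above the minimum at the reactant end of the path at B3LYP-D3(BJ)/def2-SVP in the gas phase was 7.3 kcal/mol too low.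

Position on the path is one thing and the state of the bonds another. The blind forecast that the transition state would be central does not hold: judged by how far the bond changes have come, the transition state is late.

Do the bonds go as a group or in sequence? For the hydrogen, C5-H3 is half changed at 32% of the stretch of the path in which the bonds change, and O3-H3 is half changed at 31% of that stretch. For the carbon skeleton, C5-C4 is half changed at 41% of that stretch, while C9-C1 is half changed at 66% of that stretch. The link to the departing formic acid is the one with a clear place in the sequence: along the path C5-C4 changes before C9-C1, and along the path C9-C1 lags behind C5-H3. As for the ring bond against the new bond to hydrogen, the blind forecast that C5-C4 would change before C5-H3 along the path has the numbers leaning against it: they put C5-H3 ahead, though not by enough on every measure for a firm call.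

Concerning the number of stages, the forecast that the path would run in two stages does not hold: the path has a single stage.

Near the product end the remaining question is how much is left of the link between C9 and C1: at 97% of the stretch of the path in which the bonds change the electronic energy at B3LYP-D3(BJ)/def2-SVP in the gas phase is 8.7 kcal/mol above the minimum at the reactant end of the path, with C5-H3 at 1.10 Å (bond order 0.91), O3-H3 at 1.94 Å (0.03), C9-C1 at 2.18 Å (0.14), C5-C4 at 2.05 Å (0.03).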